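How far along its path does the saddle point of this step lie, and where does that place the step among its like?

The answer begins at the reactant end of the path, before any bond has started to change, where the molecule is `CC[C@@]1(c2ccccc2F)CC(=O)O1`; the whole step, with its atoms labelled, is `CC[C@@:4]1(c2ccccc2F)[CH2:3][C:2](=O)[O:9]1>>CC[C:4](c1ccccc1F)=[CH2:3].O=[C:2]=[O:9]`. The step drawn here, read from left to right, is a loss of carbon dioxide from a beta-lactone ([2+2] cycloreversion to an alkene).

The reactant holds a four-membered ring, which runs from C2 to C3 to C4 to O9 and back to C2. C2 is the carbonyl carbon of this cyclic ester: it bears a doubly bonded oxygen outside the ring and is joined to C3 and O9. C3 is a ring methylene carbon, with two hydrogens and no other group. C4 carries no hydrogen. It bears an ethyl group and a fluorophenyl group, and the fluorine of that group stands on the aromatic carbon next to the one bonded to C4. C4 is also a stereocentre, drawn with a defined configuration. O9 bears no group of its own and links C4 to C2.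

The products are the alkene `[CH2:3]=[C:4](CC)c1ccccc1F` and carbon dioxide `O=[C:2]=[O:9]`. To reach them, two bonds of the ring break: C3-C2 and C4-O9. C3-C4 rises to a double bond, and O9-C2 rises to a double bond. The ring is thereby cut into two fragments of two ring atoms each: C3 with C4, and C2 with O9. No hydrogen moves, and no new connection appears between atoms that were apart in the reactant. The oxygen outside the ring stays on C2, and with O9 it makes up the two oxygens of carbon dioxide. C4 keeps its ethyl and fluorophenyl groups and becomes the substituted carbon of the alkene, and its stereocentre is lost. C3 keeps both hydrogens and becomes the methylene end of the alkene. One breaking bond therefore joins the carbonyl carbon to the ring methylene, and the other joins the ring oxygen to the carbon that bears the ethyl and fluorophenyl groups.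

Counted from the minimum at the reactant end of the path, the energies are electronic, at B3LYP-D3(BJ)/def2-SVP in the gas phase; how far a bond has come is measured by the share made of its change in Wiberg bond order from end to end of the path. 34.1 kcal/mol is the barrier, -11.7 kcal/mol the reaction energy. The saddle point in numbers: C3-C2 1.72 Å (bond order 0.63) and C4-O9 2.23 Å (bond order 0.15). 58%: so far, on the mean, the two breaking bonds have come at the saddle point; over 142 steps of the class, computed alike, the median is 59%, and the middle eight tenths run from 57% to 60%: this step lies at the lower edge of that span, within a point of its end. Of these steps the half with a reaction energy of -14.7 kcal/mol or under has its saddle points at a median of 59%, the other half at 59%: within a point of each other: in this class the two halves do not part; this step is of the less downhill half. Beside two other classes computed alike, from the most downhill on, each with its median reaction energy and the median of how far the bonds have come at its saddle points: a retro-Diels-Alder loss of dinitrogen from a 3,6-dihydropyridazine to a diene, 274 steps: -31.5 kcal/mol, 38%; this step's class, 142 steps: -14.7 kcal/mol, 59%; a Chugaev elimination, 42 steps: +2.6 kcal/mol, 45%. Over the steps of this step's class the bond in C3-C2's place is the further along at the saddle point in 0 of every 100, the one in C4-O9's place in 98; in 2 the two are level or no call can be made; in this step C4-O9 is the further along. Eight of ten or more of the steps of this step's class keep within 2 points of its median; allow for as much on a next step of the class.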